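How far off was a forecast made from the structures alone, for the barrier and the bond lengths of this reaction?

Let us begin with what the forecaster could see: the structures, the bonds that change, the level, the medium and what was asked. It could see none of the calculation's numbers. Here is the reaction in front of it: `c1ccccc1-c1s[c:9](c(n1)C(=O)OC)[O-:6].[Br:2][CH2:8]C=C>>C(OC)(c1[c:9]([O:6][CH2:8]C=C)sc(n1)-c1ccccc1)=O.[Br-:2]`. On the left stand the substrate, with its formal negative charge on O6, and the allyl bromide. O6 sits on C9 of a five-membered ring that holds sulfur and nitrogen. As drawn, O6-C8 forms and C8-Br2 breaks.

The step is a halide displacement at carbon by an aryloxide.

The forecaster reasoned that the charge on O6 spread through the ring into the ester group. It reasoned that this would make a relatively weak nucleophile with a higher intrinsic barrier than a simple alkoxide. The forecaster expected help from the vinyl group next to C8 and from bromide as a good leaving group. It judged that the electronic energy of the saddle point should lie close to that of the separate reactants. It reasoned that the cost of joining two species into one should then set the free energy barrier.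

For the geometry, the forecaster reasoned that exchanging a delocalised oxygen anion for bromide should release little energy or none. It expected a fairly central transition state, with C8-Br2 stretched and O6-C8 clearly longer than in the product.

Now for the calculation. The source of both geometries and energies is OrbMol v2, a neural network potential. For the energies, gas-phase free energy (298 K, 1 atm, low modes treated after Grimme) is meant, measured from the isolated molecules, unless said otherwise.

This step carries a 21.8 kcal/mol barrier. The blind forecast of 10.0 kcal/mol for the barrier ended up 11.8 kcal/mol too low. The equation as drawn carries a 13.7 kcal/mol reaction energy, between the isolated, relaxed molecules of the two sides. The path was traced from one initial conformer.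

Next comes the saddle point itself. The reacting atoms span an angle O6-C8-Br2 of 164° in the transition structure. Before any bond is graded, Wiberg bond orders and charges were taken from GFN2-xTB. The bonds in play carry a bond order of 0.38 for O6-C8 at the saddle and a bond order of 0.33 for C8-Br2, with a bond order of 1.40 for C9-O6. Between the two partners, the substrate has given up charge at the transition state, and the allyl bromide has taken up charge at the saddle point.

That leaves the lengths. The allyl bromide shows a C8-Br2 separation of 1.98 Å at the reactant end, and the product shows an O6-C8 separation of 1.46 Å at the product end of the path. The calculation then has C8-Br2 of length 2.70 Å in the transition state. The guess of 2.37 Å for C8-Br2 turned out 0.33 Å too short. The same calculation gives O6-C8 at 1.92 Å at the saddle. The forecast of 2.03 Å for O6-C8 turned out 0.11 Å too long. The potential stands in for ωB97M-V with def2-TZVPD. In a polar solvent, which stabilises the halide ion, such an alkylation as a rule runs downhill; the uphill reaction energy holds for the gas phase.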